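`N#C[C:1]#[N+:2][O-:5].C[C:6](C)=[N:7]C(F)(F)F`

Five atoms make up the ring in which the bonds change: C1, N2, O5, C6 and N7. I write the reaction down: `N#C[C:1]#[N+:2][O-:5].C[C:6](C)=[N:7]C(F)(F)F>>C[C:6]1(C)[O:5][N:2]=[C:1](C#N)[N:7]1C(F)(F)F`.

The step drawn here, read from left to right, is a 1,3-dipolar cycloaddition of a nitrile oxide to an imine.

Now I read the partners one at a time. The nitrile oxide is `N#C[C:1]#[N+:2][O-:5]`. C1 carries the cyano group. C1 is triply bonded to N2. N2 carries O5, and the formal charges sit there: plus on N2, minus on O5. The imine is `C[C:6](C)=[N:7]C(F)(F)F`. C6 carries two methyl groups. C6 is doubly bonded to N7. N7 carries the trifluoromethyl group.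

I walk round the ring in the product `C[C:6]1(C)[O:5][N:2]=[C:1](C#N)[N:7]1C(F)(F)F`: C6 to O5, O5 to N2, N2 to C1, C1 to N7, N7 back to C6. Two bonds form. C1-N7 is a new bond. O5-C6 is the other new bond. N7-C6 drops to a single bond. C1-N2 drops to a double bond. The product ring carries no formal charges.

That settles the drawing. What I still lack is the path itself: its height and its order of events.

Energies come next, and a convention comes with them. Unless the sentence names something else, read every energy as electronic energy at B3LYP-D3(BJ)/def2-SVP in the gas phase and every barrier as measured from the complex of the two partners. By bond order is meant the Wiberg bond order in the IAO basis.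

I commit to watching C1 and N7, then O5 and C6. In the calculation, 3% of the way along the stretch of the path in which the bonds change, the electronic energy at B3LYP-D3(BJ)/def2-SVP in the gas phase lies 10.7 kcal/mol above the complex of the two partners; C1-N7 measures 2.35 Å (bond order 0.08), O5-C6 measures 2.60 Å (0.05).

Where does the transition state lie? The transition state is reached at 26% of the stretch of the path in which the bonds change.

How high is it? The climb comes out as a barrier of 16.1 kcal/mol at B3LYP-D3(BJ)/def2-SVP in the gas phase, in electronic energy, above the complex of the two partners. Beside it I set a barrier of 17.7 kcal/mol at ωB97M-V/def2-TZVP//B3LYP-D3(BJ)/def2-SVP in the gas phase, in electronic energy, above the complex of the two partners.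

How far have the bond changes come there? Judged by how far the bond changes have come at the transition state, 25% on average (under 40% early, over 60% late), the transition state is early; the per cent of the stretch says where it lies on the way, which is another measure.

Do C1-N7 and O5-C6 change together or one after the other? Along the path O5-C6 lags behind C1-N7.

I pin that down with the two bonds in turn. C1-N7 reaches half of its change at 36% of the stretch of the path in which the bonds change, and O5-C6 reaches half of its change at 62% of that stretch. Along the path the bonds change in one stage.

I go on to C1-N7 and O5-C6 at the next point I need. On the computed path, 98% of the way along the stretch of the path in which the bonds change, the electronic energy at B3LYP-D3(BJ)/def2-SVP in the gas phase lies 23.2 kcal/mol below the complex of the two partners; C1-N7 measures 1.44 Å (bond order 0.99), O5-C6 measures 1.50 Å (0.85).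

From the point at 98% of that stretch the energy has 4.4 kcal/mol yet to fall to the minimum at the product end of the path. The calculation gives the step a -27.6 kcal/mol reaction energy at B3LYP-D3(BJ)/def2-SVP in the gas phase, in electronic energy, between the minima at the two ends of the path. This step's reaction energy is better taken from ωB97M-V/def2-TZVP, which on the same geometries gives -36.6 kcal/mol.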